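What is actually on the page? The first reaction, `C[C@:4]12C[C@H:6]1[C:2](=O)[O:1]2>>C[C:4]1=[CH:6]C1.O=[C:2]=[O:1]`, and the second reaction, `[H]/N=C(/N)[N+:10]([O-:8])=[CH2:3]>>[H]/N=C(/N)[N:10]1[O:8][CH2:3]1`. They share no molecule and no atom label, and each is read here by itself, atom by atom.

What goes into the first reaction? One molecule, `C[C@:4]12C[C@H:6]1[C:2](=O)[O:1]2`, built from two rings that share an edge. One is a three-membered ring of carbon atoms: C4, C6 and an unlabelled methylene group. The other is a four-membered cyclic ester: C4, C6, the carbonyl carbon C2 and the ring oxygen O1. C4 also bears a methyl group, C6 bears one hydrogen, and C2 holds its carbonyl oxygen outside the ring. Which bonds have to change to reach the right-hand side? C6-C2 breaks, and C4-O1 breaks. These are the two bonds that tie the ester unit to the carbon ring. C4-C6, the shared edge, rises to a double bond, and C2-O1 rises to a double bond. What remains is `C[C:4]1=[CH:6]C1`, a three-membered carbon ring with a double bond and the methyl group still on C4, and `O=[C:2]=[O:1]`, carbon dioxide, in which C2 holds two doubly bonded oxygens. The four atoms C4, C6, C2 and O1 are the corners of the ring in which all of it happens.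

Next come the method and the starting point of the count. The level is ωB97M-V/def2-TZVP on geometries from B3LYP-D3(BJ)/def2-SVP in the gas phase throughout; each barrier is counted from the minimum at the reactant end of the path. Temperature 298.15 K; zero-point and thermal terms from a frequency calculation at B3LYP-D3(BJ)/def2-SVP. Now the bicyclic ester and its loss of carbon dioxide. The barrier of the first reaction, kind by kind, in kcal/mol: 49.8 (electronic energy), 46.4 (with zero-point energy), 47.1 (enthalpy), 45.4 (free energy, harmonic, 1 atm), 45.6 (free energy, low modes after Grimme, 1 M).

What goes into the second reaction? Again one molecule, `[H]/N=C(/N)[N+:10]([O-:8])=[CH2:3]`. Its centre is N10, drawn with a positive formal charge. N10 holds three partners: the oxygen O8 with a negative formal charge, the methylene carbon C3 through a double bond, and an unlabelled carbon that carries an amino group and a doubly bonded nitrogen with one hydrogen. The unit of C3, N10 and O8 is a nitrone. What changes? C3-O8 forms, and C3-N10 drops to a single bond. The nitrogen-oxygen bond is drawn single on both sides of the arrow. The result, `[H]/N=C(/N)[N:10]1[O:8][CH2:3]1`, has a three-membered ring of C3, N10 and O8, and both formal charges are gone. The carbon with its two nitrogens stays on N10, unchanged in the drawing. Next, the nitrone and its ring closure. For the second reaction, in kcal/mol: 47.9 in electronic energy, 46.2 with zero-point energy, 46.3 as an enthalpy, 46.2 as a free energy (harmonic, 1 atm), 46.1 as a free energy (low modes after Grimme, 1 M).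

Next, for ester and nitrone alike, comes the standard state. Moving the standard state from 1 atm to 1 M leaves both free-energy barriers as they are: in each reaction one species goes in and one saddle point comes out. The low modes' treatment after Grimme moves the first reaction's barrier by +0.2 and the second's by -0.1 kcal/mol in the last step, apart from the standard state.

Now the drawings side by side. Alike: each starts from one neutral molecule, each has an oxygen among its labelled atoms, and each involves a ring of a few atoms. The differences are many. The ester contains carbon, hydrogen and oxygen only; the nitrone has three nitrogen atoms. The ester is drawn free of formal charges; the nitrone starts with a pair of them. In the ester a ring is taken apart by two bond breakings; in the nitrone a ring is made by one bond formation. On the count of molecules and the part of hydrogen, the first reaction's one reactant molecule ends as two molecules, the second reaction's stays one; in neither is a hydrogen among the atoms whose bonds form or break.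

How do the carbon dioxide loss and the nitrone closure stand against each other? In the calculation, in electronic energy the first reaction's barrier is the higher by 1.9 kcal/mol; in free energy (low modes after Grimme, 1 M) the two lie within 1.0 kcal/mol of each other: the gap has closed to within that mark. For the ester that splits and the nitrone that cyclises, zero-point energy shifts the first reaction's barrier by -3.4 and the second reaction's by -1.7 kcal/mol; 1.7 kcal/mol lies between the two steps, and the lower one is the first reaction's. Where do the bonds to hydrogen stand in ester and nitrone? By the computed frequencies, the first reaction has six modes above 2,500 cm-1 in the reactant and six at the saddle point; the second has five and five; in both the first count equals the number of bonds to hydrogen atoms. Split by frequency for the same two molecules, the modes above 2,500 cm-1 move the first reaction's barrier by -0.2 and the second's by -0.3 kcal/mol, about the same; all other modes together move them by -3.2 and -1.4 kcal/mol. For fragmentation against ring closure, as in 62 of 100 pairs of this kind, the reaction whose molecule ends as more has the lower zero-point step. For the fragmentation through C4, C6, C2 and O1, -3.4 kcal/mol is the first reaction's zero-point step; the 518 reactions in which one molecule ends as more, with no hydrogen among the atoms whose bonds form or break, whose changing bonds close a ring of four, have a median of -2.6, with the first tenth at -3.6 and the last at -1.6 kcal/mol: it lies between the two tenths. For the closure of C3, N10 and O8, the second reaction's zero-point step, -1.7 kcal/mol, lies between the first and the last tenth of the 641 reactions in which one molecule stays one, with no hydrogen among the atoms whose bonds form or break, whose changing bonds close a ring of three: median -1.7, first and last tenth -2.5 and -1.0 kcal/mol.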